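I begin with the drawing: `c1c(cccc1)N1C2([CH2:7]CCCC2)N=C(N=C1N)N.O=C1c2ccccc2C([N:6]1[O:4])=O>>C1(N)=NC(N)=N[C@]2(CCCC[CH:7]2)N1c1ccccc1.C1(c2c(cccc2)C(=O)[N:6]1[OH:4])=O`.

I read the left side. One partner has a six-membered ring with three nitrogens and two amino groups. That ring shares one carbon with a cyclohexane ring. A phenyl group sits on the ring nitrogen next to the shared carbon. C7 is a cyclohexane carbon bonded to the shared carbon, and it carries H7. The other partner is the phthalimide oxyl, with O4 on N6.

I read the right side. The former H7 sits on O4, and C7 has lost it. So C7-H7 breaks and H7-O4 forms.

As drawn, the step is a hydrogen atom transfer to the phthalimide N-oxyl radical.

Now I set out a forecast, before any number. The forecaster was shown the drawings, the changing bonds, the method and the questions, and no number. The forecaster reasoned that C7 would have no direct group to help the new radical centre. It argued that the neighbouring carbon with its two nitrogens would offer no such help. It expected that neighbour's inductive pull to disfavour the transition state slightly, and it thought the electron-poor ring would add to that. The forecaster judged H7-O4 to be weaker than an unactivated secondary bond like C7-H7. It concluded that the step would be uphill. It reasoned that the barrier would have to exceed that climb. The forecaster expected a late transition state for an uphill step. It pictured H7 past the midpoint and closer to O4. It expected C7-H7 to be stretched there, and it expected H7-O4 to be longer than in the product.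

Now the calculation. The neural network potential OrbMol v2 supplied both energies and geometries. The potential was built to copy ωB97M-V with def2-TZVPD. Each electronic energy holds a correction from a small network trained on like steps at the potential's target DFT level. I fix the reading once: values are gas-phase free energy (1 atm, 298 K, low modes treated after Grimme), counted from the partners' complex.

I take the balance of the step next. The calculation shows an energy change of 15.9 kcal/mol, between the path's two minima, the products lying together as one complex.

Now the height. The saddle point stands at a 19.3 kcal/mol barrier. The blind forecast of 17.0 kcal/mol for the barrier turned out 2.3 kcal/mol too low. Only one starting arrangement and conformer of the partners was followed.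

I look at the other bond of O4. N6-O4 shows an N6-O4 length of 1.25 Å at the reactant end, an N6-O4 distance of 1.33 Å at the saddle and an N6-O4 distance of 1.36 Å in the path's last minimum.

I turn to the bond that breaks. Here I have a C7-H7 length of 1.09 Å at the reactant end and a C7-H7 distance of 1.34 Å at the transition state. The forecast of 1.31 Å for C7-H7 ended up 0.03 Å too short.

One bond remains, the one that forms. On the oxygen side I read an H7-O4 distance of 0.99 Å in the path's last minimum and an H7-O4 distance of 1.19 Å in the transition state. The guess of 1.20 Å for H7-O4 came out 0.01 Å too long. The correction enters the electronic energy only, and the thermal terms are the potential's own.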